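What sits at the reacting atoms of `CCC[C:3]1=[CH:5][CH2:1][S:10](=O)(=O)[CH2:8][CH:9]=[CH:7]1`? C1 and C8, the two carbons bonded to sulfur, are methylene groups, and the sulfonyl group with S10 at its centre stands between them. The propyl chain sits on C3, two ring bonds from C1 and three from C8.

The step as drawn is `CCC[C:3]1=[CH:5][CH2:1][S:10](=O)(=O)[CH2:8][CH:9]=[CH:7]1>>CCC/[C:3]([CH:5]=[CH2:1])=[CH:7]/[CH:9]=[CH2:8].O=[S:10]=O`.

The step drawn here, read from left to right, is a cheletropic loss of sulfur dioxide from a 2,7-dihydrothiepine 1,1-dioxide to a hexa-1,3,5-triene whose middle double bond is cis along the chain.

What stands on each side? The left side holds one molecule, a ring of seven atoms, six of them carbon and one sulfur, with two carbon-carbon double bonds. The right side holds two molecules: the open-chain triene `C=C/C=C(\C=C)CCC` and sulfur dioxide, `O=S=O`.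

Which bonds are gone? C1-S10 and C8-S10 break, and S10 departs with its two oxygens as the second product.

Which bonds are new on the product side? No atom gains a bond to an atom it was apart from on the left. C1-C5 rises to a double bond, and so do C3-C7 and C9-C8. C5-C3 drops to a single bond, and so does C7-C9.

How does the new chain read? Its carbons run C1, C5, C3, C7, C9, C8, with double and single bonds alternating along that line. C3, with its propyl chain, is one end of the middle double bond.

Each reaction energy is the difference between the separate, relaxed molecules of the two sides: what the product side has, less what the reactant side has; the class is one in which one molecule becomes two; a single level serves throughout, B3LYP-D3(BJ)/def2-SVP in the gas phase, for geometries and harmonic frequencies too; 298.15 K, every species an ideal gas at 1 atm.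

In electronic energy the reaction energy is 13.0 kcal/mol, in free energy -4.4 kcal/mol: this step's correction comes to -17.4 kcal/mol.

-14.8 kcal/mol is the entropy term by itself: splitting one molecule into two trades vibration for translation and rotation; the remaining -2.6 kcal/mol of the correction comes from zero-point energy and thermal enthalpy.

Leaving the class aside and counting all 8,144 computed steps in which one molecule becomes two, none larger than 24 non-hydrogen atoms, the correction has a median of -15.1 kcal/mol, and four in five lie between -17.1 kcal/mol and -13.3 kcal/mol; where no class is known, take 15.1 kcal/mol off the electronic reaction energy and keep a margin of 2.0 kcal/mol. That margin comes from the steps counted, most of which lose a small molecule, and does not hold for every class: many steps that split a molecule take off about 18 kcal/mol.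

Within the class, over 137 counted steps, the correction has its median at -18.0 kcal/mol; -18.7 kcal/mol to -17.6 kcal/mol holds four of five; this step's own correction lies over that range.

The finer rule puts the reaction energy in free energy of a further step of the class at its electronic reaction energy less 18.0 kcal/mol, margin 0.7 kcal/mol (how far that range reaches from its median); it is the correction's spread that the margin measures: how accurate the reaction energy is at this level is another matter.

On this step, by the count of molecules alone, 13.0 kcal/mol less 15.1 kcal/mol gives -2.1 kcal/mol, 2.3 kcal/mol from the computed -4.4 kcal/mol: outside the count's margin of 2.0 kcal/mol.

The class's rule yields 13.0 kcal/mol less 18.0 kcal/mol, that is -5.0 kcal/mol, and leaves 0.6 kcal/mol to the computed -4.4 kcal/mol: inside the class's margin of 0.7 kcal/mol; on this step the class's rule is the closer of the two; a step beyond the end of the class's range that lies nearer the median can still lie inside the class's margin, which is that range's longer side. With the geometries unchanged, a better level, ωB97M-V/def2-TZVP, gives this step an electronic reaction energy of +21.7 kcal/mol. In free energy that makes +4.3 kcal/mol, which is uphill, not downhill.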